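`O=[C:9]([CH:3]=[N+:5]=[N-:6])[CH2:7]CBr`

Student: What happens to the atoms of this molecule, and what can I carry from it to a further step of the same class?

Tutor: Start on the left side: C3 carries one hydrogen and the diazo group, with N5 bonded to C3 and N6 at the end, and C3 is bonded to the carbonyl carbon C9, whose other neighbour is the methylene carbon C7, joined through another methylene carbon to the bromine: `O=[C:9]([CH:3]=[N+:5]=[N-:6])[CH2:7]CBr>>[N:6]#[N:5].O=[C:9]=[CH:3][CH2:7]CBr`.

As drawn, from left to right, this step is a Wolff rearrangement.

The one reactant is `[N-:6]=[N+:5]=[CH:3][C:9](=O)[CH2:7]CBr`, a diazo ketone, in which N5 bears the positive formal charge and N6 the negative one. The two products are dinitrogen, `[N:6]#[N:5]`, and the ketene `O=[C:9]=[CH:3][CH2:7]CBr`. C3-N5 breaks, and N5 leaves with N6 as the dinitrogen molecule. C7 passes from C9 to C3: C7-C9 breaks and C7-C3 forms. C9-C3, drawn single on the left, rises to a double bond. N5-N6, drawn double on the left, is the triple bond of dinitrogen on the right.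

The energies are electronic, in the gas phase; each reaction energy is taken between the separate, relaxed molecules of the two sides; only the level of the energy changes: the geometries are those of B3LYP-D3(BJ)/def2-SVP.

This step's reaction energy reads -21.9 kcal/mol at B3LYP-D3(BJ)/def2-SVP and -32.8 kcal/mol at ωB97M-V/def2-TZVP, a shift of -10.9 kcal/mol.

In this class, with 110 steps counted, the median shift is -11.2 kcal/mol and eight of ten fall between -12.1 kcal/mol and -10.9 kcal/mol; this step is among those counted and lies at the upper end of that span.

For a further step in this class, the class's rule gives its reaction energy at ωB97M-V/def2-TZVP as the one at B3LYP-D3(BJ)/def2-SVP less 11.2 kcal/mol, with a margin of 0.9 kcal/mol, as far as that span reaches from the median; the margin is on the shift between the two levels alone, not on how accurate either level is.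

On this step: -21.9 kcal/mol less 11.2 kcal/mol gives -33.1 kcal/mol; the calculation at ωB97M-V/def2-TZVP has -32.8 kcal/mol; 0.3 kcal/mol apart, inside the margin.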